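The oxazol-2-yl member: `COC[N:8]=[N+:7]=[N-:3].c1coc(C[C:4]#[CH:2])n1>>COC[n:8]1[n:7][n:3][c:4](Cc2ncco2)[cH:2]1`

The methoxymethyl member: `COC[N:8]=[N+:7]=[N-:3].COCC[C:4]#[CH:2]>>COCC[c:4]1[n:3][n:7][n:8](COC)[cH:2]1`

Read from left to right, both reactions drawn here are of one class: each is a 1,3-dipolar cycloaddition of an azide to an alkyne.

One group is all that differs: the oxazol-2-yl member has an oxazol-2-yl ring where the methoxymethyl member has a methoxymethyl group. Both groups sit on the same spot, the methylene carbon attached to alkyne carbon C4. That methylene stands between the changed group and C4, and the group touches no reacting atom. The oxazol-2-yl group is a five-membered ring with one oxygen and one nitrogen, joined through the carbon between them; the methoxymethyl group is a methylene bearing a methoxy oxygen. The azide partner is the same molecule in both, methoxymethyl azide, with N8 carrying the methoxymethyl group, N7 in the middle and N3 at the free end. The alkyne partner ends in C2, which bears a hydrogen and is triple-bonded to C4. Two bonds form in each reaction, N8-C2 and N3-C4, and no bond breaks as drawn. Each product holds a five-membered triazole ring. In it N8 keeps the azide's methoxymethyl group, C4 keeps the methylene with the changed group, and C2 keeps its hydrogen.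

The two barriers have the same kind of zero: the separated molecules; electronic energy and the gas phase apply to every barrier here; no lower barrier is named where the two lie within 1.0 kcal/mol; each structure is the one optimised at B3LYP-D3(BJ)/def2-SVP, whatever the level of its energy.

The oxazol-2-yl member's barrier stands at 19.0 kcal/mol and the methoxymethyl member's at 21.1 kcal/mol at B3LYP/def2-SVP; the gap is 2.1 kcal/mol, and the lower barrier is the oxazol-2-yl member's.

At B3LYP-D3(BJ)/def2-SVP the calculation gives 13.2 kcal/mol for the oxazol-2-yl member and 15.0 kcal/mol for the methoxymethyl member: the two lie 1.8 kcal/mol apart, and the oxazol-2-yl member has the lower barrier.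

From B3LYP/def2-SVP to B3LYP-D3(BJ)/def2-SVP the oxazol-2-yl member's barrier moves by -5.8 kcal/mol and the methoxymethyl member's by -6.1 kcal/mol; taken as the methoxymethyl member's barrier less the oxazol-2-yl member's, the gap is +2.1 kcal/mol at B3LYP/def2-SVP and +1.8 kcal/mol at B3LYP-D3(BJ)/def2-SVP, a move of 0.3 kcal/mol.

Taking the counted pairs of the class together, 510 pairs of 385 reactions, by size, the median move is 6.4 kcal/mol for a barrier and 0.6 kcal/mol for a gap, and eight gaps of ten move by 1.4 kcal/mol or less; where the gap is called at B3LYP/def2-SVP, in 263 pairs, the order holds at B3LYP-D3(BJ)/def2-SVP in 197, turns in 7 and is too close to call in 59; this pair is among those counted.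

With a further pair of the class in view, the gap at B3LYP-D3(BJ)/def2-SVP is usually found within 1.4 kcal/mol of the gap at B3LYP/def2-SVP; a single barrier is another matter: its median move, 6.4 kcal/mol, is at least twice the gap's, 0.6 kcal/mol; these numbers are on the change of level alone, not on how true either level is.

This pair's gap moves by 0.3 kcal/mol, within the allowance of 1.4 kcal/mol; the oxazol-2-yl member has the lower barrier at B3LYP/def2-SVP and at B3LYP-D3(BJ)/def2-SVP alike: the order holds.

How often such an estimate holds was counted on some computed cases of the class; for further cases it may hold less often.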